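The forecaster could see the structures, the bonds that change, the level and the medium; it could see no number of the calculation. The step as drawn is `C[NH:4][C@H:8](C)[C@@H:7](C)[C:5]#N>>C/[CH:7]=[CH:8]/C.C[NH:4][C:5]#N`. In the reactant, C8 bears the amine nitrogen N4 and a methyl group, and the neighbouring C7 bears a methyl group and the cyano group, attached through C5. N4-C5 forms, C7-C5 breaks, C8-N4 breaks, and C8-C7 rises to a double bond. The reacting atoms N4, C8, C7 and C5 form a ring of four atoms at the transition state.

The forecaster judged the step to be a four-centre elimination. It reasoned that such a process would be poorly suited to a concerted path. The forecaster thought that the nitrogen lone pair would attack the electrophilic nitrile carbon, which should ease the four-membered arrangement. The nitrile triple bond should also absorb electron density during the attack. The forecaster argued that strong carbon-nitrogen and carbon-carbon bonds would have to break. Nitrogen would also have to bend out of its preferred arrangement to reach C5. The barrier was expected to lie above anything thermally easy and below a simple homolysis. The forecaster pictured C8-N4 as stretched, and it pictured N4-C5 as a bond of similar length, slightly shorter since nitrogen should approach the nitrile carbon readily. Bond breaking and bond making were both expected to stand midway, so the transition state should sit in the middle of the path.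

The level is M06-2X/def2-TZVP//B3LYP-D3(BJ)/def2-SVP in the gas phase and the energies are given in electronic energy, unless something else is named; a barrier is counted from the minimum at the reactant end of the path. The saddle point of this step has a single imaginary frequency of 349i cm-1. How high is the climb to it? Keeping the structures of the saddle point and of the minima on both sides as B3LYP-D3(BJ)/def2-SVP gave them, the barrier in electronic energy above the minimum at the reactant end of the path in the gas phase is 69.0 kcal/mol at B3LYP-D3(BJ)/def2-SVP, 78.1 kcal/mol at ωB97M-V/def2-TZVP and 78.9 kcal/mol at M06-2X/def2-TZVP. The blind forecast of 58.0 kcal/mol for the barrier in electronic energy above the minimum at the reactant end of the path at M06-2X/def2-TZVP//B3LYP-D3(BJ)/def2-SVP in the gas phase was 20.9 kcal/mol too low. The energy balance of the step is a reaction energy of 17.5 kcal/mol in electronic energy between the minima at the two ends of the path at M06-2X/def2-TZVP//B3LYP-D3(BJ)/def2-SVP in the gas phase.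

Now the geometry, bond by bond. For the new bond the calculation has an N4-C5 distance of 1.33 Å at the product end of the path and an N4-C5 distance of 1.49 Å at the transition state. The forecast of 1.90 Å for N4-C5 was 0.41 Å too long. The bond from the amine nitrogen to its old carbon shows a C8-N4 distance of 1.45 Å at the reactant end of the path and a C8-N4 distance of 2.11 Å at the transition state. The forecast of 2.00 Å for C8-N4 was 0.11 Å too short, which counts as a hit. The bond that releases the cyano group shows a C7-C5 distance of 1.47 Å at the reactant end of the path and a C7-C5 distance of 1.67 Å at the transition state.

What moves in the saddle-point vibration? Of the stretching of the three forming and breaking bonds in the imaginary mode, C8-N4 makes up 70%. Of the stretching of the three forming and breaking bonds in the imaginary mode, N4-C5 makes up 6%.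

The charges are IAO charges and the bond orders are of Wiberg's kind, in the IAO basis, at B3LYP-D3(BJ)/def2-SVP. The optimised structure carries N4-C5 with a bond order of 0.88 at the transition state, C7-C5 with a bond order of 0.70 and C8-N4 with a bond order of 0.42. The bond between the two alkene carbons appears with C8-C7 with a bond order of 1.17. The bond order of C7-C5 at the transition state, 0.70, is larger than that of C8-N4, 0.42. The nitrogen atom carries a charge of -0.40 e on N4 at the reactant end of the path and a charge of -0.29 e on N4 at the transition state. The carbon of the cyano group carries a charge of 0.12 e on C5 at the reactant end of the path and a charge of 0.15 e on C5 at the transition state.

How far has each bond come? N4-C5 stands at 72% of its change in bond order. C8-N4 stands at 60% of its change in bond order. C7-C5 stands at 32% of its change in bond order. N4-C5 is further along than C7-C5 at the transition state, and at the transition state, C7-C5 is less advanced than C8-N4. On the timing, along the path N4-C5 changes before C7-C5, and the path runs in one stage. The step has a synchronicity of 0.80 at the transition state. The three forming and breaking bonds have made 55% of their change in bond order on average at the transition state. As for the position of the saddle point, the blind forecast that the transition state would be central holds: this is a central transition state.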